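How does the step `C/[N+:4]([CH2-:5])=[CH:7]/C#N.C/[CH:6]=[N:1]/C>>C[N:4]1[CH2:5][N:1](C)[C@H:6](C)[C@@H:7]1C#N` run, and how high is its barrier? As drawn, a cyano group sits on C7 and a methyl group on N4, the atom that stands between C7 and C5. C5 is a methylene end with the formal negative charge, and N4 carries the formal positive charge. On the other molecule, a methyl group sits on C6 and another on N1. Partner A is `[CH2-:5]/[N+:4](C)=[CH:7]\C#N`, which bears N4, C5 and C7, and partner B is `C/[CH:6]=[N:1]/C`, which bears N1 and C6. As drawn, from left to right, this step is a 1,3-dipolar cycloaddition of an azomethine ylide to an imine. C7 joins C6 and C5 joins N1, the two new bonds, and C6-N1 and N4-C7 each drop to a single bond. The product as drawn holds a five-membered ring.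

For the analysis, the charges are IAO charges and the bond orders are of Wiberg's kind, in the IAO basis, at B3LYP-D3(BJ)/def2-SVP. How long are the new bonds at the transition state, and how far has each one come? Where does that point lie between reactant and product? Which pairing of frontier orbitals offers the narrower gap? How high is the barrier, what does it cost to bend each partner into shape, and where does the step end?

The optimised transition state has lengths of 2.59 Å for C7-C6 and 2.04 Å for C5-N1 at the transition state. The finished ring holds C7-C6 measuring 1.56 Å at the product end of the path and C5-N1 measuring 1.45 Å. In bond order, the transition state has a C7-C6 bond order of 0.24 at the transition state and a C5-N1 bond order of 0.39. The bonds next to the new ones stand at a C6-N1 bond order of 1.59 and a C5-N4 bond order of 1.38. Expressed as progress, C7-C6 stands at 25% of its change in bond order, and C5-N1 stands at 38% of its change in bond order. On average the two forming bonds stand at 31% of their change in bond order, with a synchronicity of 0.80 at the transition state. This is an early transition state, and along the path the bonds change in one stage.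

Turning to the frontier orbitals, the gap from the HOMO of partner A to the LUMO of partner B at B3LYP-D3(BJ)/def2-SVP, 5.3 eV, and the gap from the HOMO of partner B to the LUMO of partner A at B3LYP-D3(BJ)/def2-SVP, 5.3 eV, are about the same.

Energies are given in electronic energy at ωB97M-V/def2-TZVP//B3LYP-D3(BJ)/def2-SVP in the gas phase and a barrier is counted from the complex of the two partners, unless something else is named. On that footing the calculation arrives at a barrier that comes to 10.9 kcal/mol above the complex of the two partners, in electronic energy at ωB97M-V/def2-TZVP//B3LYP-D3(BJ)/def2-SVP in the gas phase. As for bending each partner into shape, the 12.9 kcal/mol of electronic energy to distort partner A, the 5.6 kcal/mol of electronic energy to distort partner B and the electronic interaction energy of -16.4 kcal/mol between them add up to the barrier of 2.1 kcal/mol in electronic energy above the separated molecules at B3LYP-D3(BJ)/def2-SVP in the gas phase. The step ends with a reaction energy that comes to -44.2 kcal/mol between the minima at the two ends of the path, in electronic energy at ωB97M-V/def2-TZVP//B3LYP-D3(BJ)/def2-SVP in the gas phase.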